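Student: In `[H]/N=[C:9](\C)[CH:4](C)[C-:2]=[NH2+:7]>>[H]/N=[CH:9]\C.C[C:4]#[C:2][NH2:7]`, what happens to H4 when the molecule falls apart into two?

Tutor: Look at the ring of three atoms in which the bonds change: C9, C4 and H4. In the reactant `[H]/N=[C:9](\C)[CH:4](C)[C-:2]=[NH2+:7]`, C9 is the imine carbon, carrying a methyl group and doubly bonded to nitrogen. C4 is its neighbour; it carries a methyl group, H4, and C2, the carbon drawn with a negative formal charge and a double bond to the positively charged N7.

Now set the products beside that. In `[H]/N=[CH:9]\C` the former H4 is bonded to C9. In `C[C:4]#[C:2][NH2:7]` C4 keeps its methyl group and is drawn with a triple bond to C2, and N7 is a plain amino group. Reading the two drawings against each other, C9-H4 forms, H4-C4 breaks and C9-C4 breaks. The hydrogen changes places between two carbons that are themselves bonded in the reactant, so the three atoms make a triangle.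

Where is H4 in that triangle at the saddle point, and what distance separates the two carbons? The calculation gives 1.23 Å for C9-H4 and 1.58 Å for H4-C4 and 1.56 Å for C9-C4 at the transition state.

Lengths of different kinds of bond are awkward to set against each other, so how much has each bond changed? A word on the measure: the charges are IAO charges and the bond orders are of Wiberg's kind, in the IAO basis, at B3LYP-D3(BJ)/def2-SVP on the data set's geometries. For the hydrogen's two bonds, C9-H4 stands at 63% of its change in bond order at the transition state, and H4-C4 stands at 74% of its change in bond order. For the carbon-carbon bond, C9-C4 stands at 11% of its change in bond order. The calculation puts it plainly: at the transition state, H4-C4 is further along than C9-C4. The bond orders show this too, because the bond order of H4-C4 at the transition state, 0.24, is smaller than that of C9-C4, 0.85. As one figure for this spread, the calculation gives a synchronicity of 0.61 at the transition state.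

What of the other side of C4, where the drawing gains a triple bond? There the calculation finds C2-C4 with a bond order of 1.54 at the transition state and N7-C2 with a bond order of 1.52.

Does the saddle point look like either side? Here on average the three forming and breaking bonds stand at 49% of their change in bond order, and the saddle point is central.

Only now the energies, and a convention for them: the level is B3LYP-D3/TZVP in the gas phase and the energies are given in electronic energy, unless something else is named; a barrier is counted from the reactant as the data set optimised it on its own. The RGD1 data set reports no path followed from this saddle point at a DFT level; it assigned the saddle point to this reaction with a trained classifier; the energies, at B3LYP-D3/TZVP, are the set's own, and the bond orders and charges are ours, at B3LYP-D3(BJ)/def2-SVP on the set's geometries. How high is the climb? The calculation gives a 54.0 kcal/mol barrier in electronic energy at B3LYP-D3/TZVP in the gas phase (above the reactant as the data set optimised it on its own). How do the two sides compare? It gives a 7.2 kcal/mol reaction energy in electronic energy at B3LYP-D3/TZVP in the gas phase (between the molecules of the two sides, each as the data set optimised it on its own). For the way back, from the two fragments to the single molecule, it gives a 46.8 kcal/mol reverse barrier in electronic energy at B3LYP-D3/TZVP in the gas phase (above the separate products, each as the data set optimised it on its own).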